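The step to be analysed is `C[C:1](=O)[C:6](C)(C)/[C:5](C)=[N:9]/C>>C[C:1](=O)[N:9](C)[C:5](C)=[C:6](C)C`. How high is the barrier, and how long are the breaking bond C1-C6 and the forming bond N9-C1 at the transition state? The convention for the answer: barriers are counted from the reactant as the data set optimised it on its own; unless something else is named they are given in electronic energy, in the gas phase, at B3LYP-D3/TZVP. The saddle point and the energies, at B3LYP-D3/TZVP, come from the RGD1 data set, which assigned the saddle point to this reaction with a trained classifier and reports no path followed from it at a DFT level; ours, on the data set's geometries, are the bond orders and charges, at B3LYP-D3(BJ)/def2-SVP. The data set lists this step in the opposite direction: the side told here as the reactant is the one that it lists as the product, and the barrier told here is counted from the data set's own energies of the saddle point and of that side.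

The solution begins with the drawn structures. In the reactant `C/[N:9]=[C:5](\C)[C:6](C)(C)[C:1](C)=O` the acetyl carbon C1 is bonded to C6, a carbon that also carries two methyl groups and the imine carbon C5. C5 bears a methyl group and is doubly bonded to N9, which carries a methyl group of its own. In the product `C[C:1](=O)[N:9](C)[C:5](C)=[C:6](C)C` the acetyl group sits on N9, and the double bond stands between C5 and C6. Setting the two pictures side by side gives the list of changes. C1-C6 breaks. N9-C1 forms. N9-C5 drops to a single bond. C5-C6 rises to a double bond. The four reacting atoms C1, C6, C5 and N9 make up a ring of four atoms at the transition state, and the product side is one molecule.

The next question is what kind of transition state such a ring gives. The forecaster pictured the nitrogen lone pair attacking the carbonyl carbon while the quaternary carbon is expelled as the leaving group. It reasoned that the negative charge developing on that carbon would be taken up by the imine carbon and turned into the new alkene. The forecaster judged the lone pair to be well placed and the carbonyl to be a good acceptor, so it expected a rather compact contact between nitrogen and the carbonyl carbon. The breaking bond was expected to be stretched but not completely severed.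

For the geometry of the saddle point the calculation gives C1-C6 at 1.99 Å and N9-C1 at 1.55 Å at the transition state. On the breaking bond: the forecast of 2.10 Å for C1-C6 is 0.11 Å longer than the calculated value and counts as a hit. On the forming bond: the forecast of 1.90 Å for N9-C1 is 0.35 Å longer than the calculated value.

How far each bond has changed is a matter of bond orders, and here bond orders are Wiberg bond orders in the IAO basis and charges are IAO charges, at B3LYP-D3(BJ)/def2-SVP on the data set's geometries. For the two bonds of the acyl shift the calculation gives a C1-C6 bond order of 0.47 at the transition state and an N9-C1 bond order of 0.79. Expressed as shares of the change between reactant and product, C1-C6 has made 51% of its change in bond order, and N9-C1 has made 65% of its change in bond order. The two bonds of the ring that keep their atoms joined show an N9-C5 bond order of 1.54 and a C5-C6 bond order of 1.18. On the position of the saddle point between the two sides: the transition state is central. The charges on the three atoms of the acyl shift are a charge of 0.37 e on C1 at the transition state, a charge of -0.09 e on N9 and a charge of -0.10 e on C6.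

The last question is the height of the barrier. The forecaster argued that a shift through four centres would have a poorly overlapping transition state. It reasoned further that charge separation with no stabilising medium around it should add to the cost, so it expected a high barrier.

The calculation gives a barrier in electronic energy at B3LYP-D3/TZVP in the gas phase (above the reactant as the data set optimised it on its own) that comes to 37.6 kcal/mol. On this energy: the blind forecast of 33.0 kcal/mol for the barrier in electronic energy at B3LYP-D3/TZVP in the gas phase (above the reactant as the data set optimised it on its own) lies 4.6 kcal/mol under the calculated value. For the balance between the two sides the calculation gives a reaction energy of -9.4 kcal/mol in electronic energy at B3LYP-D3/TZVP in the gas phase (between the molecules of the two sides, each as the data set optimised it on its own). The back reaction, from the product to the same saddle point, has a reverse barrier of 47.1 kcal/mol in electronic energy at B3LYP-D3/TZVP in the gas phase (above the product as the data set optimised it on its own).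

The answer: a barrier of 37.6 kcal/mol in electronic energy at B3LYP-D3/TZVP in the gas phase (above the reactant as the data set optimised it on its own); C1-C6 at 1.99 Å and N9-C1 at 1.55 Å at the transition state.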